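Which atom's charge at the transition state goes with the barrier when one dipole can meet one imine in four ways?

The dipole is `C/[N+:2]([CH2-:8])=[CH:6]\C#N`: N2 carries a methyl group and stands between the methylene end C8 and C6, the carbon that bears the cyano group. The imine is `C[N:1]=[CH2:5]`, with C5 as its methylene end and a methyl group on N1. One way of joining them is drawn as `C/[N+:2]([CH2-:8])=[CH:6]\C#N.C[N:1]=[CH2:5]>>C[N:2]1[CH2:8][CH2:5][N:1](C)[CH:6]1C#N`. In that pattern C6-N1 and C8-C5 form, and the product is `C[N:2]1[CH2:8][CH2:5][N:1](C)[CH:6]1C#N`, with the cyano group on the ring carbon between the two nitrogens. In the other pattern C6-C5 and C8-N1 form, and C8 is now the ring carbon between the two nitrogens: the endo path gives `C[N:1]1[CH2:5][C@@H:6](C#N)[N:2](C)[CH2:8]1`, the exo path `C[N:1]1[CH2:5][C@H:6](C#N)[N:2](C)[CH2:8]1`. These two are mirror images, and the hand drawn is arbitrary: each path gives both enantiomers. Either product holds a five-membered ring. N1-C5 and N2-C6 drop to single bonds in both patterns.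

Each pattern comes with two shapes of transition state: endo, with the methyl group on N1 pointing to the side of N2, and exo, with that group pointing away from N2. The four paths go by shape and by the carbon that C5 joins, C8 on the unsubstituted paths and C6 on the substituted ones. What has to be known? How far has each new bond come, how high is each barrier, does shape or bond pattern separate the paths, and what do the two ends of the dipole carry in charge?

By bond order is meant the Wiberg bond order in the IAO basis, by charge the IAO charge, at B3LYP-D3(BJ)/def2-SVP.

How far have the new bonds come on the two unsubstituted paths? In the endo shape, C6-N1 stands at 25% of its change in bond order at the transition state of the endo carbon to unsubstituted carbon path, and C8-C5 stands at 39% of its change in bond order. In the exo shape, C6-N1 stands at 25% of its change in bond order at the transition state of the exo carbon to unsubstituted carbon path, and C8-C5 stands at 40% of its change in bond order. And on the two substituted paths? In the endo shape, C6-C5 stands at 26% of its change in bond order at the transition state of the endo carbon to substituted carbon path, and C8-N1 stands at 31% of its change in bond order. In the exo shape, C6-C5 stands at 34% of its change in bond order at the transition state of the exo carbon to substituted carbon path, and C8-N1 stands at 30% of its change in bond order. On that same path, C6-C5 and C8-N1 are about equally far along at the transition state of the exo carbon to substituted carbon path. Where do the four transition states stand on their paths? In the calculation, the transition state is early in all four paths.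

With the bonds placed, how high does each barrier stand? Energies are given in electronic energy at ωB97M-V/def2-TZVP//B3LYP-D3(BJ)/def2-SVP in the gas phase and a barrier is counted from the separated molecules, unless something else is named. The four paths stand, in rising order of the barrier in electronic energy above the separated molecules at ωB97M-V/def2-TZVP//B3LYP-D3(BJ)/def2-SVP in the gas phase: the endo carbon to substituted carbon path, 2.0 kcal/mol, and the exo carbon to substituted carbon path, 2.4 kcal/mol, about the same; the exo carbon to unsubstituted carbon path, 5.4 kcal/mol, and the endo carbon to unsubstituted carbon path, 5.6 kcal/mol, about the same. The spread over the series is a range of 3.6 kcal/mol between the lowest and the highest value of the barrier in electronic energy above the separated molecules at ωB97M-V/def2-TZVP//B3LYP-D3(BJ)/def2-SVP in the gas phase in the series.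

Does shape separate the two substituted paths? The barrier in electronic energy above the separated molecules at ωB97M-V/def2-TZVP//B3LYP-D3(BJ)/def2-SVP in the gas phase of the endo carbon to substituted carbon path and that of the exo carbon to substituted carbon path lie 0.4 kcal/mol apart, which counts as about the same. As for naming one of the pair, the endo carbon to substituted carbon path and the exo carbon to substituted carbon path lie too close to name a winner. Set against the other bond pattern, the barrier in electronic energy above the separated molecules at ωB97M-V/def2-TZVP//B3LYP-D3(BJ)/def2-SVP in the gas phase of the endo carbon to substituted carbon path lies 3.6 kcal/mol below that of the endo carbon to unsubstituted carbon path. Likewise, the barrier in electronic energy above the separated molecules at ωB97M-V/def2-TZVP//B3LYP-D3(BJ)/def2-SVP in the gas phase of the endo carbon to substituted carbon path lies 3.4 kcal/mol below that of the exo carbon to unsubstituted carbon path. Does the end of the path tell the four apart? In rising order of the reaction energy in electronic energy between the separate, relaxed molecules of the two sides at ωB97M-V/def2-TZVP//B3LYP-D3(BJ)/def2-SVP in the gas phase: the endo carbon to unsubstituted carbon path, -55.3 kcal/mol, and the endo carbon to substituted carbon path, -54.4 kcal/mol, and the exo carbon to substituted carbon path, -54.4 kcal/mol, and the exo carbon to unsubstituted carbon path, -54.4 kcal/mol, about the same.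

That leaves the two ends of the dipole, the atoms that take up the new bonds. What charge does C6 carry across the four transition states? In rising order of the charge on C6 at the transition state: the endo carbon to substituted carbon path, -0.23 e; the exo carbon to substituted carbon path, -0.20 e; the exo carbon to unsubstituted carbon path, -0.13 e, and the endo carbon to unsubstituted carbon path, -0.12 e, about the same. And C8? In rising order of the charge on C8 at the transition state: the endo carbon to unsubstituted carbon path, -0.24 e, and the exo carbon to unsubstituted carbon path, -0.23 e, about the same; the exo carbon to substituted carbon path, -0.15 e, and the endo carbon to substituted carbon path, -0.14 e, about the same.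

Does the charge on C6 at the transition state go along with the barrier here?

Among the four paths, in every pair that differs in both, the lower barrier in electronic energy above the separated molecules at ωB97M-V/def2-TZVP//B3LYP-D3(BJ)/def2-SVP in the gas phase goes with the more negative charge on C6 at the transition state.

And the charge on C8 at the transition state?

Among the four paths, in every pair that differs in both, the lower barrier in electronic energy above the separated molecules at ωB97M-V/def2-TZVP//B3LYP-D3(BJ)/def2-SVP in the gas phase goes with the less negative charge on C8 at the transition state.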